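`CC[C:5](C)=[N+:9]=[N-:4].C[C:2]#[CH:6]>>CC[C@@:5]1(C)[N:9]=[N:4][CH:6]=[C:2]1C`

`CC[C:5](C)=[N+:9]=[N-:4].CS[C:2]#[CH:6]>>CC[C@@:5]1(C)[N:9]=[N:4][CH:6]=[C:2]1SC`

Each of the two reactions drawn here, read from left to right, is a 1,3-dipolar cycloaddition of a diazo compound to an alkyne.

The single change between the two structures is the group on C2: the methyl member carries a methyl group at that carbon, the methylthio member a methylthio group, bound to C2 through its sulfur atom. The rest of the drawing is common to both. One reactant is a diazo compound: C5 bears an ethyl and a methyl group and is double-bonded to N9, which has a formal positive charge and is bonded to the terminal N4, which has a formal negative charge. The other reactant is a terminal alkyne with the triple bond C2-C6 and a hydrogen on C6. Two bonds form in each reaction, C5-C2 and N4-C6, and none breaks outright; C5-N9 drops to a single bond, and C2-C6 drops from a triple to a double bond. The changed group stands directly on C2, an atom that acquires one of the new bonds. Each product is a neutral five-membered ring of C5, N9, N4, C6 and C2, with a double bond between the two nitrogens and another between C6 and C2. C5 is a saturated ring carbon and a stereocentre as drawn.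

The energies at both levels rest on the geometries optimised at B3LYP-D3(BJ)/def2-SVP; all barriers here are electronic energies in the gas phase; a barrier means, for both members, the height above the separated molecules; at 1.0 kcal/mol or less a gap counts as too close to call. For the methyl member the barrier at M06-2X/def2-TZVP is 16.8 kcal/mol, for the methylthio member it is 10.8 kcal/mol, a gap of 6.0 kcal/mol with the methylthio member as the lower. At ωB97M-V/def2-TZVP the calculation gives 15.0 kcal/mol for the methyl member and 9.2 kcal/mol for the methylthio member: the methylthio member has the lower barrier, by 5.8 kcal/mol. Between M06-2X/def2-TZVP and ωB97M-V/def2-TZVP the two barriers move by -1.8 kcal/mol (the methyl member) and -1.6 kcal/mol (the methylthio member); with its sign, as the methylthio member's barrier less the methyl member's, the gap reads -6.0 kcal/mol and then -5.8 kcal/mol: a move of 0.2 kcal/mol. Across 329 counted pairs of 315 reactions in this class, the sizes of the moves have these medians: 1.7 kcal/mol for a barrier, 0.2 kcal/mol for a gap; for eight of ten gaps the move is 0.5 kcal/mol or less; counted over the 252 pairs whose gap is called at M06-2X/def2-TZVP: the same order at ωB97M-V/def2-TZVP in 239, the other order in none, too close to call in 13; this pair is one of those counted. If a further pair of this class is in question, the gap at M06-2X/def2-TZVP carries over to ωB97M-V/def2-TZVP as it is, within 0.5 kcal/mol in eight cases of ten; a single barrier is another matter: its median move, 1.7 kcal/mol, is at least twice the gap's, 0.2 kcal/mol; these numbers are on the change of level alone, not on how true either level is. For this pair the gap's move is 0.2 kcal/mol: within the 0.5 kcal/mol that covers eight cases of ten; the pair's order holds: the methylthio member has the lower barrier at M06-2X/def2-TZVP and at ωB97M-V/def2-TZVP.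

How often such an estimate holds was counted on some computed cases of the class; for further cases it may hold less often.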